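How high is the barrier for this palladium complex? Begin with the step as drawn: `[Pd+:5]<-1(<-[N:2]2=C(OCC2(C)C)c2cccc[n:6]12)[CH2:4][CH2:1]c1c(OC)cc2[nH]c(C)c(C3CCCCC3)c(=O)c2c1>>[PdH+:5]<-1<-2(<-[CH:1](=[CH2:4]1)c1c(cc3c(c(c(c([nH]3)C)C3CCCCC3)=O)c1)OC)<-[n:6]1ccccc1C1=[N:2]2C(C)(CO1)C`

The step is the loss of a beta hydrogen from a cationic palladium alkyl to the metal. Arrows mark atoms through which ligands lend electrons to the metal, and neighbouring carbons with arrows are held side-on as one unit. The source of energies and geometries is a neural network potential, OrbMol v2. At the start Pd5 bears a pyridine-oxazoline, tied to the metal through N2 and N6, and C4, a methylene carbon, completes the bonds shown at the start. The oxazoline ring carries two methyl groups on the carbon beside N2. C1 bears an aryl ring with a methoxy group beside the point of attachment, and that ring is fused to a nitrogen ring holding a methyl group, a cyclohexyl group and a ring carbonyl. Though it is not drawn, at the start H1 and C1 are already held by Pd5, an agostic contact. As drawn, Pd5-H1 forms, and C1-H1 breaks; C1 joins Pd5 as part of the bound alkene. The complex is a singly charged cation, taken without a counterion. This is a single step of the cycle, from a complex taken as already formed. At the start C4 stands across Pd5 from N6, at the end the former H1 from N2; forms with the ligands rearranged were not examined.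

A blind forecast came first, and it had the structures, the kind of step and a remark on the starting form, with no number. It reasoned that C1-H1 already leaned into the open site on Pd5, with most of the reorganisation paid for, and that H1 had only to slide to the metal while C1 and C4 became a side-on alkene. On an electron-poor cationic palladium with a neutral nitrogen chelate, that slide looked very easy. It judged the pyridine nitrogen opposite C4 and the oxazoline nitrogen opposite H1 to be weak donors, which kept the alkyl bond strong and made room for a hydride, while the gem-dimethyl group beside N2 added a little strain. The aryl group on C1 seemed to help the forming alkene and any positive charge at C1, though it also strengthened the agostic start a little. The forecaster settled on a very small barrier, with Pd5-H1 almost a finished hydride bond at the saddle point and C1-H1 well stretched, the metal having already come near.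

Now turn to the calculation. OrbMol v2 aims to copy ωB97M-V/def2-TZVPD, and a small network taught at that level on similar steps corrected the electronic energies. Electronic energies hold no zero-point energy, and a hydrogen moves in this step. Gas-phase electronic energy is meant, measured from the starting form. The answer to the opening question is a barrier that comes to 3.0 kcal/mol. A single starting conformer underlies the barrier. The guess for the barrier, 4.5 kcal/mol, lay 1.5 kcal/mol too high. The end minus the start is 0.0 kcal/mol, too little to call one the lower.

Next, follow the atoms around the metal. Pd5-C1 runs from 2.28 Å in the starting form to 2.28 Å at the top of the barrier. At the top of the barrier Pd5-C4 comes to 2.08 Å; it is 1.99 Å in the starting form and 2.20 Å in the final form. Pd5-N2 passes from 2.08 Å in the starting form to 2.16 Å at the top of the barrier and to 2.23 Å in the final form, while Pd5-N6 goes from 2.20 Å in the starting form to 2.14 Å at the top of the barrier and to 2.10 Å in the final form. C4-C1 is 1.48 Å in the starting form, 1.40 Å at the top of the barrier and 1.37 Å in the final form. The angle C1-H1-Pd5 is 88° at the top of the barrier and 62° in the final form. In the starting form C1-H1 is 1.24 Å, at the top of the barrier 1.74 Å; for C1-H1 at the transition state the forecast came to 1.48 Å, 0.26 Å too short. At the top of the barrier Pd5-H1 is 1.53 Å, in the final form 1.51 Å; for Pd5-H1 at the saddle point the guess stood at 1.61 Å, 0.08 Å too long.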